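Both paths start from the same two molecules, `[CH:7]#[N+:9][S-:4]` and `C/[CH:1]=[N:5]/c1ccc(Cl)cc1`. In the one, a terminal carbon, C7, is bonded to N9, which carries a formal positive charge and is bonded in turn to S4, which carries a formal negative charge. These three atoms in a row make up the dipole, with C7 and S4 as its ends. In the other molecule, a double bond joins C1 to N5; C1 bears a methyl group and a hydrogen, and N5 bears a chlorophenyl ring. The dipole has two ends and the double bond has two atoms, and the fork lies in which end meets which atom.

The reaction `[CH:7]#[N+:9][S-:4].C/[CH:1]=[N:5]/c1ccc(Cl)cc1>>C[C@H:1]1[CH:7]=[N:9][S:4][N:5]1c1ccc(Cl)cc1` joins C7 to C1 and S4 to N5. The carbon to dipole carbon path: this way round is one of two ways in which these two partners could add; calculation alone does not settle which way such partners take in an experiment. The other way round, the carbon to dipole sulfur path, is `[CH:7]#[N+:9][S-:4].C/[CH:1]=[N:5]/c1ccc(Cl)cc1>>C[C@@H:1]1[S:4][N:9]=[CH:7][N:5]1c1ccc(Cl)cc1`: here C7 meets N5 and S4 meets C1. On both paths the double bond between C1 and N5 drops to a single bond, and C7-N9, drawn triple in `[CH:7]#[N+:9][S-:4]`, is drawn double in each product. The new ring in each product has five atoms. In `C[C@H:1]1[CH:7]=[N:9][S:4][N:5]1c1ccc(Cl)cc1` S4 is bonded to N9 and N5; in `C[C@@H:1]1[S:4][N:9]=[CH:7][N:5]1c1ccc(Cl)cc1` S4 is bonded to N9 and C1.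

Three questions stand open. How long are the new bonds at each transition state? How high is each barrier? And what sets the two transition states apart?

Take the carbon to dipole carbon path. Its optimised saddle point shows lengths of 2.04 Å for C7-C1 and 2.77 Å for S4-N5 at the transition state of the carbon to dipole carbon path. The carbon to dipole sulfur path, for its part, has lengths of 2.03 Å for C7-N5 and 2.86 Å for S4-C1 at the transition state of the carbon to dipole sulfur path.

Next come the heights of these two saddle points. The level here is ωB97M-V/def2-TZVP//B3LYP-D3(BJ)/def2-SVP in the gas phase and the kind of energy electronic energy, save where another is named; a barrier is measured from the separated molecules. In the calculation, from the carbon to dipole carbon path to the carbon to dipole sulfur path the barrier in electronic energy above the separated molecules at ωB97M-V/def2-TZVP//B3LYP-D3(BJ)/def2-SVP in the gas phase goes down by 13.5 kcal/mol, from 16.4 kcal/mol to 2.9 kcal/mol. The carbon to dipole sulfur path is favoured over the carbon to dipole carbon path, of the paths computed. Turning to the products, the reaction energy in electronic energy between the separate, relaxed molecules of the two sides at ωB97M-V/def2-TZVP//B3LYP-D3(BJ)/def2-SVP in the gas phase on the carbon to dipole carbon path, -35.1 kcal/mol, is higher than that on the carbon to dipole sulfur path, -48.4 kcal/mol.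

What separates the two transition states? Bond orders are Wiberg bond orders in the IAO basis, at B3LYP-D3(BJ)/def2-SVP. On that scale, the mean share of their change in bond order that the two forming bonds have made at the transition state of the carbon to dipole sulfur path, 24%, is smaller than that at the transition state of the carbon to dipole carbon path, 32%. For the balance between the new bonds of each path, the synchronicity at the transition state of the carbon to dipole carbon path, 0.73, is smaller than that at the transition state of the carbon to dipole sulfur path, 0.81. Which of the two new bonds has come further on the carbon to dipole carbon path? There, C7-C1 is further along than S4-N5 at the transition state of the carbon to dipole carbon path. And where does each transition state lie between the two sides of its reaction? As computed, the transition state is early in both paths.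

How far does the gap hang on the level? The barrier in electronic energy above the separated molecules at B3LYP-D3(BJ)/def2-SVP in the gas phase on the carbon to dipole sulfur path, -1.1 kcal/mol, is lower than that on the carbon to dipole carbon path, 9.3 kcal/mol.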